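`[Au+:4]<-1(<-[P:6](C(C)(C)C)(C(C)(C)C)c2c(cccc2)-c2ccccc2)<-[CH:2]#[C:5]1C[NH:3][C:8](c1c(=[O:7])n(C)c(cc1)CC(C)C)=[O:1]`

The pyridone ring stays on C8 on both sides of the step, with O7 as its carbonyl oxygen, and H3 stays on nitrogen. C2 and C5 also stay bonded to each other. Here is the step: `[Au+:4]<-1(<-[P:6](C(C)(C)C)(C(C)(C)C)c2c(cccc2)-c2ccccc2)<-[CH:2]#[C:5]1C[NH:3][C:8](c1c(=[O:7])n(C)c(cc1)CC(C)C)=[O:1]>>[Au:4](<-[P:6](C(C)(C)C)(C(C)(C)C)c1c(cccc1)-c1ccccc1)/[CH:2]=[C:5]1\C[NH+:3]=[C:8](c2ccc(CC(C)C)n(c2=[O:7])C)[O:1]1`. Now I read the metal. Au4 sits side-on on the alkyne C2-C5. At the start Au4 carries a biphenylyl di-tert-butylphosphine. What happens here is the closure of a five-membered ring by an amide oxygen on a gold-bound alkyne. In the drawing C5-O1 forms while Au4-C5 breaks. The new ring holds C5, a methylene carbon, nitrogen, C8 and O1. C2 stays outside that ring, as a vinyl carbon on gold. The source of geometries and energies is the neural network potential OrbMol v2. The whole is a singly charged cation, taken without a counterion.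

The forecaster had the structures, the type of step, the method and a remark on the start, and no number. The forecaster took the biaryl phosphine for a strong donor that left gold a soft, moderately electrophilic cation, holding the alkyne nearer terminal C2 than internal C5. That slippage, it reasoned, already put positive character on C5, the carbon with the alkyl substituent, and O1 could attack there in the favoured exo mode. It rated the amide oxygen a good nucleophile, with the nitrogen donating strongly and the electron-rich pyridone ring on C8 supporting the growing charge. The short tether cost some angle strain and the amide had to aim O1 at the alkyne, yet it judged the intrinsic barrier small. It pictured a vinyl gold product with a strong gold-carbon sigma bond, its charge spread over an oxazolinium-like unit and further eased by a hydrogen bond from the acidic H3 to O7. The forecaster reasoned that a carbon-oxygen sigma bond replacing an alkyne pi bond made the step moderately exothermic. Such a step, it reasoned, had to have an early saddle point, with O1 still far from C5 and gold already slipping toward C2.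

Now I turn to the calculation, and I start with the bond that goes. At the outset Au4-C5 is 2.31 Å, at the top 2.69 Å, at the finish 2.98 Å. Then I take the bond that comes. At the top C5-O1 is 2.12 Å, at the finish 1.46 Å. Next I follow gold on the carbon it keeps. At the top Au4-C2 stands at 2.12 Å; it is 2.25 Å at the outset and 2.06 Å at the finish. The angle Au4-C2-C5 reads 103° at the top, against 78° at the outset and 123° at the finish. The angle P6-Au4-C2 is 174° at the top and 175° at the finish. Now I check the old alkyne and the old carbonyl. At the top C2-C5 measures 1.24 Å; it is 1.22 Å at the outset and 1.31 Å at the finish. At the top O1-C8 is 1.24 Å; it is 1.22 Å at the outset and 1.30 Å at the finish. One contact remains. H3···O7 is 1.8 Å at the outset, 1.8 Å at the top and 1.9 Å at the finish. OrbMol v2 approximates ωB97M-V/def2-TZVPD; a small network taught at this level on like steps corrected its electronic energies. Now I read the energies. The scale is gas-phase electronic energy, from the first minimum. The step has a 10.6 kcal/mol barrier. The barrier comes from one starting conformer. Counted from the start, the final form is 6.9 kcal/mol lower. I set the forecast beside these numbers, one at a time. The guess for the barrier, 8.0 kcal/mol, proved 2.6 kcal/mol too low. The guess for end minus start, -15.0 kcal/mol, ended up 8.1 kcal/mol too low. The guess for C5-O1 at the transition state, 2.05 Å, was 0.07 Å too short. For Au4-C5 at the saddle point the forecast stood at 2.70 Å, 0.01 Å too long.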